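In `CO/[CH:7]=[CH:8]\[CH:5]=[CH2:6].FC(F)[CH:1]=[O:9]>>CO[C@@H:7]1[CH:8]=[CH:5][CH2:6][O:9][C@H:1]1C(F)F` we have two bonds to make, C7-C1 and C6-O9, and none to break outright. C1-O9, C7-C8 and C5-C6 each drop to a single bond, and C8-C5 rises to a double bond. The methoxy group stands on C7 and the difluoromethyl group on C1. C7 is joined to C1 and C6 to O9, so the product carries a six-membered ring with O9 in it. As drawn, from left to right, this step is a hetero-Diels-Alder reaction of a diene with a heterodienophile.

We locate the saddle point and the minima on both sides at B3LYP-D3(BJ)/def2-SVP, and every other level on our board is a single point on those geometries. At the saddle point the reacting atoms form a ring of six atoms, and the transition state is endo, with the difluoromethyl group as the reference group. How high is that saddle point? How far apart do our levels stand on that one number, and what reaction energy comes with each?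

Unless something else is named, barriers are counted from the separated molecules and given in electronic energy, in the gas phase, at B3LYP-D3(BJ)/def2-SVP. The calculation gives a barrier of 17.4 kcal/mol in electronic energy above the separated molecules at B3LYP-D3(BJ)/def2-SVP in the gas phase. For the whole step we have a reaction energy that comes to -28.3 kcal/mol in electronic energy between the separate, relaxed molecules of the two sides at B3LYP-D3(BJ)/def2-SVP in the gas phase.

We begin the single points by changing the basis set alone. That change yields a barrier of 16.5 kcal/mol in electronic energy above the separated molecules at B3LYP-D3(BJ)/6-31G(d)//B3LYP-D3(BJ)/def2-SVP in the gas phase. The step as a whole comes with a reaction energy that comes to -29.0 kcal/mol in electronic energy between the separate, relaxed molecules of the two sides at B3LYP-D3(BJ)/6-31G(d)//B3LYP-D3(BJ)/def2-SVP in the gas phase. How far is that from where we began? In electronic energy in the gas phase, the change from B3LYP-D3(BJ)/def2-SVP to B3LYP-D3(BJ)/6-31G(d)//B3LYP-D3(BJ)/def2-SVP moves the barrier, counted from the separated molecules, by 0.9 kcal/mol: the two values count as about the same.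

Next we change the functional and keep the basis set of that last single point. Now we write down a barrier of 18.2 kcal/mol in electronic energy above the separated molecules at M06-2X/6-31G(d)//B3LYP-D3(BJ)/def2-SVP in the gas phase. Beside it goes a reaction energy that comes to -36.5 kcal/mol in electronic energy between the separate, relaxed molecules of the two sides at M06-2X/6-31G(d)//B3LYP-D3(BJ)/def2-SVP in the gas phase. And the distance from our starting value? In electronic energy in the gas phase, the change from B3LYP-D3(BJ)/def2-SVP to M06-2X/6-31G(d)//B3LYP-D3(BJ)/def2-SVP moves the barrier, counted from the separated molecules, by 0.8 kcal/mol: the two values count as about the same.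

We keep that functional and change the basis set once more. This single point brings a barrier of 20.8 kcal/mol in electronic energy above the separated molecules at M06-2X/6-311+G(d,p)//B3LYP-D3(BJ)/def2-SVP in the gas phase. For the whole step the board then carries a reaction energy that comes to -30.9 kcal/mol in electronic energy between the separate, relaxed molecules of the two sides at M06-2X/6-311+G(d,p)//B3LYP-D3(BJ)/def2-SVP in the gas phase. We compare it with our starting value again. In electronic energy in the gas phase, the change from B3LYP-D3(BJ)/def2-SVP to M06-2X/6-311+G(d,p)//B3LYP-D3(BJ)/def2-SVP raises the barrier, counted from the separated molecules, by 3.4 kcal/mol.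

A third functional remains, and we take it first with the basis set of the geometry. Its single point gives us a barrier of 20.8 kcal/mol in electronic energy above the separated molecules at ωB97X-D/def2-SVP//B3LYP-D3(BJ)/def2-SVP in the gas phase. Next to that we note a reaction energy that comes to -33.6 kcal/mol in electronic energy between the separate, relaxed molecules of the two sides at ωB97X-D/def2-SVP//B3LYP-D3(BJ)/def2-SVP in the gas phase. What is the distance this time? In electronic energy in the gas phase, the change from B3LYP-D3(BJ)/def2-SVP to ωB97X-D/def2-SVP//B3LYP-D3(BJ)/def2-SVP raises the barrier, counted from the separated molecules, by 3.4 kcal/mol.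

One change of basis set is left on our board. Here the calculation has a barrier of 25.3 kcal/mol in electronic energy above the separated molecules at ωB97X-D/def2-TZVP//B3LYP-D3(BJ)/def2-SVP in the gas phase. The last entry for the whole step is a reaction energy that comes to -25.9 kcal/mol in electronic energy between the separate, relaxed molecules of the two sides at ωB97X-D/def2-TZVP//B3LYP-D3(BJ)/def2-SVP in the gas phase. One more look back at our starting value closes the board. In electronic energy in the gas phase, the change from B3LYP-D3(BJ)/def2-SVP to ωB97X-D/def2-TZVP//B3LYP-D3(BJ)/def2-SVP raises the barrier, counted from the separated molecules, by 7.9 kcal/mol.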